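In the reaction `C=[CH:5][C@@:8](C)(O)[C:6](N)=[O:1]>>C=[CH:5][O:1]/[C:6](N)=[C:8](\C)O`, four different groups sit on C8 of the reactant: a vinyl group attached through its inner carbon C5, a methyl group, a hydroxyl group and the carbon C6 of a primary amide, so C8 is a stereocentre as drawn. C6 bears an amino group and the carbonyl oxygen O1. Its class: steps of two public data sets, computed anew, in which bonds between the same elements form, break and change their order in the same pattern. One molecule stands on each side of the arrow, and no partner takes part. Both sides hold five carbons, one nitrogen and two oxygens, so the two structures are isomers. The reacting atoms are C5, C8, C6 and O1. The methyl and hydroxyl groups stay on C8, and the amino group stays on C6. The terminal methylene end of the vinyl group lies outside the reacting atoms, and the double bond of that group is drawn on both sides of the reaction. One bond forms, one bond breaks, and two others change their order. C8-C5 breaks, so the vinyl group is lost from C8. C5-O1 forms, and the same vinyl group is now attached to the oxygen. C6-O1 drops to a single bond, and C8-C6 rises to a double bond. All four changes belong to the same step, and at the saddle point the reacting atoms form a ring of four atoms. New in the product are the vinyl group on O1, which now links C5 and C6 through two single bonds, and the carbon-carbon double bond between C6 and C8. The product has no carbonyl group, and C8 is no longer a stereocentre: it now bears the methyl group, the hydroxyl group and the double bond. The geometries come from B3LYP-D3(BJ)/def2-SVP; the barriers, electronic energies in the gas phase, count from the minimum at the reactant end of the path. 86.9 kcal/mol at M06-2X/def2-TZVP, 86.3 kcal/mol at ωB97M-V/def2-TZVP: this step's barrier moves by -0.6 kcal/mol between the two. Over 241 steps of the class, computed alike, that change has a median of -0.4 kcal/mol; its middle eight tenths run from -1.3 kcal/mol to +0.7 kcal/mol: this step lies inside that span. Between M06-2X/def2-TZVP and ωB97M-V/def2-TZVP the class's median move is small, -0.4 kcal/mol: on a next step of this class computed alike it is the allowance that counts: 1.1 kcal/mol around the barrier at M06-2X/def2-TZVP with the median added, as in eight of ten or more of these steps. On this step itself 86.9 kcal/mol with the median added gives 86.5 kcal/mol, 0.2 kcal/mol from the 86.3 kcal/mol at ωB97M-V/def2-TZVP: within that allowance; with nothing added the two barriers lie 0.6 kcal/mol apart; this step is one of the 241 steps counted.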